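How high is the barrier of this reaction, when I keep seeing so many different numbers quoted for one saddle point?

Good question, and it helps to go slowly, starting from the molecules. Two bonds have to be made in `FC(F)(F)/[CH:3]=[CH:6]/[CH:2]=[CH2:8].FC[CH:9]=[O:7]>>FC[C@@H:9]1[CH2:8][CH:2]=[CH:6][C@@H:3](C(F)(F)F)[O:7]1`: C8-C9 and C3-O7. In the same step C9-O7 drops to a single bond, C8-C2 drops to a single bond, C6-C3 drops to a single bond, and C2-C6 rises to a double bond. The product carries a ring of six atoms, with the trifluoromethyl group on C3 and the fluoromethyl group on C9. As drawn, from left to right, this step is a hetero-Diels-Alder reaction of a diene with a heterodienophile. At the transition state the reacting atoms form a ring of six atoms, and the arrangement is exo.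

Now your question splits in two. How high does that one structure stand when we change the kind of energy we quote? And how high does it stand when we keep the geometry and change the level of theory?

We need a convention to begin with. Unless something else is named, barriers are counted from the separated molecules and given in electronic energy, in the gas phase, at ωB97M-V/def2-TZVP//B3LYP-D3(BJ)/def2-SVP. On that footing, the saddle point stands at a barrier of 26.0 kcal/mol in electronic energy above the separated molecules at ωB97M-V/def2-TZVP//B3LYP-D3(BJ)/def2-SVP in the gas phase.

Now climb the ladder of energies, one rung at a time. Zero-point energy is the vibrational energy that a molecule holds even in its lowest state. The next rung brings a barrier of 28.3 kcal/mol in electronic energy with zero-point energy above the separated molecules at ωB97M-V/def2-TZVP//B3LYP-D3(BJ)/def2-SVP in the gas phase. Then comes a barrier of 27.2 kcal/mol in enthalpy above the separated molecules at ωB97M-V/def2-TZVP//B3LYP-D3(BJ)/def2-SVP in the gas phase. The step to free energy brings a barrier of 41.5 kcal/mol in free energy (harmonic, 1 atm) above the separated molecules at ωB97M-V/def2-TZVP//B3LYP-D3(BJ)/def2-SVP in the gas phase. Treating the low modes differently gives a barrier of 42.1 kcal/mol in free energy (low modes after Grimme, 1 atm) above the separated molecules at ωB97M-V/def2-TZVP//B3LYP-D3(BJ)/def2-SVP in the gas phase. Changing the standard state as well gives a barrier of 40.2 kcal/mol in free energy (low modes after Grimme, 1 M) above the separated molecules at ωB97M-V/def2-TZVP//B3LYP-D3(BJ)/def2-SVP in the gas phase. With harmonic modes, that same standard state gives a barrier of 39.6 kcal/mol in free energy (harmonic, 1 M) above the separated molecules at ωB97M-V/def2-TZVP//B3LYP-D3(BJ)/def2-SVP in the gas phase.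

Next, go back to the bare electronic energy and look at the level of theory. Keeping the structures of the saddle point and of the minima on both sides as B3LYP-D3(BJ)/def2-SVP gave them, the barrier in electronic energy above the separated molecules in the gas phase is 19.8 kcal/mol at B3LYP-D3(BJ)/def2-SVP, 26.1 kcal/mol at B3LYP/6-31G(d), 27.8 kcal/mol at ωB97X-D/def2-TZVP and 26.0 kcal/mol at ωB97M-V/def2-TZVP. Taking the level of the geometries as the reference, in electronic energy in the gas phase, the change from B3LYP-D3(BJ)/def2-SVP to B3LYP/6-31G(d)//B3LYP-D3(BJ)/def2-SVP raises the barrier, counted from the separated molecules, by 6.3 kcal/mol. In the same comparison, in electronic energy in the gas phase, the change from B3LYP-D3(BJ)/def2-SVP to ωB97X-D/def2-TZVP//B3LYP-D3(BJ)/def2-SVP raises the barrier, counted from the separated molecules, by 8.0 kcal/mol.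

Where does the step lead once the ring has closed? The step has a reaction energy of -28.8 kcal/mol in electronic energy between the minima at the two ends of the path at ωB97M-V/def2-TZVP//B3LYP-D3(BJ)/def2-SVP in the gas phase. The geometry's level gives a reaction energy of -25.7 kcal/mol in electronic energy between the minima at the two ends of the path at B3LYP-D3(BJ)/def2-SVP in the gas phase.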